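What stands on each side of the step `CC(C)Oc1cc[c:4](-[c:3]2[n:1][o:8][c:6](=O)[o:5]2)cn1>>CC(C)Oc1cc[c:4]([N:1]=[C:3]=[O:5])cn1.O=[C:6]=[O:8]`, which bonds change between its atoms, and how far apart do the two sides lie?

C4 belongs to a pyridine ring and carries the dioxazolone ring through C3; para to C4, on the ring carbon next to the ring nitrogen, stands an isopropoxy group. The step drawn here, read from left to right, is a loss of carbon dioxide from a dioxazolone to an isocyanate (the Lossen type).

The left side is one molecule, `CC(C)Oc1cc[c:4](-[c:3]2[n:1][o:8][c:6](=O)[o:5]2)cn1`. Its dioxazolone is a five-membered ring of C3, N1, O8, C6 and O5, with an exocyclic carbonyl oxygen on C6. The right side is two molecules: the isocyanate `CC(C)Oc1ccc(N=C=O)cn1` and carbon dioxide `O=C=O`.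

The one new bond on the product side is C4-N1, which places the pyridine ring on nitrogen. Three bonds of the left side are gone: C4-C3, N1-O8 and C6-O5. C4-C3 is the link between the two rings. N1-O8 and C6-O5 are bonds of the dioxazolone itself, and with both of them broken the ring is open. C3-O5 rises to a double bond, and N1, C3 and O5 make up the isocyanate group on C4. O8-C6 rises to a double bond as well, and C6, O8 and the exocyclic oxygen make up the carbon dioxide.

A single level serves throughout, B3LYP-D3(BJ)/def2-SVP in the gas phase, for geometries and harmonic frequencies too; for both reaction energies the reactant side's energy is taken off the product side's: a difference between the separate, relaxed molecules of the two sides; in this class one molecule becomes two; 298.15 K, every species an ideal gas at 1 atm. This step's reaction energy is -39.4 kcal/mol in electronic energy and -53.6 kcal/mol in free energy: a correction of -14.2 kcal/mol. The entropy term alone comes to -12.7 kcal/mol: two molecules move and turn freely where one did, and what was vibration is now free motion; the remaining -1.5 kcal/mol of the correction comes from zero-point energy and thermal enthalpy. Across all classes, over 8,144 computed steps in which one molecule becomes two (none larger than 24 non-hydrogen atoms), the median of the corrections is -15.1 kcal/mol and four in five fall between -17.1 kcal/mol and -13.3 kcal/mol; without a class to go by, the estimate is the electronic reaction energy less 15.1 kcal/mol, give or take 2.0 kcal/mol. The margin is too narrow for some kinds of splitting, though, which take off about 18 kcal/mol. The 256 steps counted for this class have their median correction at -14.1 kcal/mol, and four in five of the corrections lie between -14.6 kcal/mol and -13.7 kcal/mol; this step's own correction lies inside that range. With the class known, take 14.1 kcal/mol off a further step's electronic reaction energy to get the one in free energy, with a margin of 0.5 kcal/mol, that range's farthest reach from its median; a margin here is on the correction alone, not on the reaction energy's own accuracy. Here the rule by the count of molecules yields -54.5 kcal/mol and the calculation -53.6 kcal/mol: a gap of 0.9 kcal/mol, inside that rule's margin of 2.0 kcal/mol. The class's rule on this step: -39.4 kcal/mol less 14.1 kcal/mol gives -53.5 kcal/mol, 0.1 kcal/mol from the computed -53.6 kcal/mol, inside the class's margin of 0.5 kcal/mol; the nearer estimate is the class's.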